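Student: In `COCc1ccc(/[C:3](=[N:4]\C)[N:6]=[N+:8]=[N-:9])cc1>>COCc1ccc(-[c:3]2[n:4](C)[n:9][n:8][n:6]2)cc1`, what happens to N4-N9, C3-N6 and N4-C3, and what can I say about the barrier of this step?

Tutor: The bonds to watch are N4-N9, C3-N6 and N4-C3. The step drawn here, read from left to right, is an azide-tetrazole ring closure. The reactant has one benzene ring with two substituents para to each other. One is the methoxymethyl group, a methylene joined to an oxygen that carries a methyl group, and none of its bonds changes as drawn. The other substituent is C3, which bears three things: the benzene ring, N4 through a double bond and N6 through a single bond. N4 carries a methyl group, and across the double bond that methyl group stands trans to the azide group. The azide group is the chain of N6, N8 and N9, drawn with two double bonds, a formal positive charge on N8 and a formal negative charge on N9.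

Now the changes. N4-N9 forms: this is the one new bond, joining the nitrogen of the methyl-bearing end to the far end of the azide chain. No bond breaks as drawn, and every neighbour an atom has in the reactant stays its neighbour. C3-N6 gains double-bond character. N4-C3 drops to a single bond.

The product carries a five-membered ring of one carbon and four nitrogens, drawn with no formal charges. In it, N4 bears the methyl group, C3 and N9, and C3 still bears the benzene ring.

Gas phase, electronic energies, barriers from the reactant at its lowest located minimum; the geometries come from B3LYP-D3(BJ)/def2-SVP. From B3LYP-D3(BJ)/def2-SVP to B3LYP-D3(BJ)/def2-TZVP this step's barrier goes from 13.0 kcal/mol to 13.7 kcal/mol: by +0.7 kcal/mol. In its class, 355 steps computed alike, the same change comes to -0.1 kcal/mol in the median and to between -0.5 kcal/mol and +0.7 kcal/mol in eight of ten: this step lies at the upper edge of that span. The class's median move, -0.1 kcal/mol, is small: what counts on a next step of this class computed alike is the allowance: the barrier at B3LYP-D3(BJ)/def2-SVP with the median added came within 0.8 kcal/mol of the barrier at B3LYP-D3(BJ)/def2-TZVP in eight of ten or more of these steps. Held against this step: the sum, 12.9 kcal/mol, lies 0.8 kcal/mol from the barrier at B3LYP-D3(BJ)/def2-TZVP, 13.7 kcal/mol: inside the allowance.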